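Look at the two molecules as drawn, `O=[C:6]=[CH:3]Cl` and `FC[CH:9]=[O:4]`. What sits on the atoms that react? In the first molecule, C3 carries a chlorine and a hydrogen and is doubly bonded to C6, and C6 also has a double bond to its own oxygen. In the second, C9 carries a hydrogen and the fluoromethyl group and is doubly bonded to O4.

Now look at the product, `O=[C:6]1[C@@H:3](Cl)[C@H:9](CF)[O:4]1`. What has changed? Two bonds form, C3-C9 and C6-O4, and a four-membered ring closes through C3, C9, O4 and C6. C3-C6 drops to a single bond, and so does C9-O4.

The saddle point of this step and the minima on both sides were optimised at B3LYP-D3(BJ)/def2-SVP, in gas phase. Every other level you meet here is a single point on those geometries. So you have two open questions. How high is the barrier at each level? And how far apart do the levels put it? Barriers are counted from the separated molecules; unless something else is named they are given in electronic energy, in the gas phase, at B3LYP-D3(BJ)/def2-SVP.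

Start with the level of the optimisation, where the calculation gives a barrier in electronic energy above the separated molecules at B3LYP-D3(BJ)/def2-SVP in the gas phase that comes to 13.5 kcal/mol. The first single point yields a barrier in electronic energy above the separated molecules at PBE0-D3(BJ)/def2-SVP//B3LYP-D3(BJ)/def2-SVP in the gas phase that comes to 11.6 kcal/mol. The second single point brings a barrier in electronic energy above the separated molecules at ωB97X-D/def2-SVP//B3LYP-D3(BJ)/def2-SVP in the gas phase that comes to 17.8 kcal/mol.

Now turn to the two ends of the step. What lies between reactants and product? The optimised structures give a reaction energy of -39.9 kcal/mol in electronic energy between the separate, relaxed molecules of the two sides at B3LYP-D3(BJ)/def2-SVP in the gas phase. The first single point adds a reaction energy of -47.9 kcal/mol in electronic energy between the separate, relaxed molecules of the two sides at PBE0-D3(BJ)/def2-SVP//B3LYP-D3(BJ)/def2-SVP in the gas phase. The second adds a reaction energy of -44.4 kcal/mol in electronic energy between the separate, relaxed molecules of the two sides at ωB97X-D/def2-SVP//B3LYP-D3(BJ)/def2-SVP in the gas phase.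

Back to the barrier: what is each shift against the level of the optimisation? Take the levels in the same order. For the first single point, in electronic energy in the gas phase, the change from B3LYP-D3(BJ)/def2-SVP to PBE0-D3(BJ)/def2-SVP//B3LYP-D3(BJ)/def2-SVP lowers the barrier, counted from the separated molecules, by 1.9 kcal/mol. For the second, in electronic energy in the gas phase, the change from B3LYP-D3(BJ)/def2-SVP to ωB97X-D/def2-SVP//B3LYP-D3(BJ)/def2-SVP raises the barrier, counted from the separated molecules, by 4.2 kcal/mol.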